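`CC(=O)OCc1cccc(-[n:7]2[n:6][c:8](C)[o:3][c:5]2=O)c1>>CC(=O)OCc1cccc([N-:7][N+:6]#[C:8]C)c1.O=[C:5]=[O:3]`

`C[c:8]1[n:6][n:7](-c2cccc(Br)c2)[c:5](=O)[o:3]1>>C[C:8]#[N+:6][N-:7]c1cccc(Br)c1.O=[C:5]=[O:3]`

One class holds both reactions shown: taken from left to right as drawn, either one is a loss of carbon dioxide from a 1,3,4-oxadiazol-2(3H)-one to a nitrile imine.

The acetoxymethyl member and the bromo member start from the same five-membered ring and cut it at the same two places. On the left-hand side of each stands a single molecule, with a ring that runs N7, N6, C8, O3, C5 and back to N7. C8 carries a methyl group, C5 carries a carbonyl oxygen, and N7 is bonded to a benzene ring. On the right-hand side of each stand two molecules. One is carbon dioxide, made of C5, O3 and the carbonyl oxygen. The other is the nitrile imine, a chain of the methyl group, C8, N6, N7 and the benzene ring, with a formal plus charge on N6 and a formal minus charge on N7.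

Two bonds break: C8-O3 and N7-C5. Those two cuts open the ring and part the two molecules. C5-O3 rises to a double bond in the carbon dioxide. C8-N6 rises to a triple bond in the nitrile imine.

The one change from member to member is a substituent on the benzene ring: the acetoxymethyl member carries an acetoxymethyl group there, the bromo member a bromine atom. On both sides of each reaction, that group stands meta to the ring carbon bonded to N7. It sits on none of the atoms whose bonds change and next to none of them: two ring carbons lie between N7 and the carbon that bears the group.

Only the kind of energy changes; level and medium stay B3LYP-D3(BJ)/def2-SVP and the gas phase; reaction energies are ranked with their signs, the more negative being the lower, and not ranked at 1.0 kcal/mol or less apart; the four numbers rest on the structures optimised at B3LYP-D3(BJ)/def2-SVP, on which the harmonic frequencies are computed at the same level; either member's reaction energy is a difference between the separate, relaxed molecules of the two sides: right-hand side less left-hand side; each free energy is that of ideal gases at 1 atm and 298.15 K; both reactions split one molecule into two; the entropy gained with the new free motion enters only the free energy, with a minus sign.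

In electronic energy, 45.3 kcal/mol is computed as the reaction energy of the acetoxymethyl member, 43.9 kcal/mol as that of the bromo member, so that the bromo member lies 1.4 kcal/mol lower.

The acetoxymethyl member has a reaction energy of 28.2 kcal/mol in free energy, the bromo member one of 27.2 kcal/mol; with a difference of 1.0 kcal/mol no lower member is named.

The difference, the bromo member's reaction energy less the acetoxymethyl member's, is itself a reaction energy: that of a formal exchange, the bromo member's reaction run forwards and the acetoxymethyl member's run backwards.

The step from electronic energy to free energy changes the reaction energy of the acetoxymethyl member by -17.1 kcal/mol and that of the bromo member by -16.7 kcal/mol; with its sign, the difference is -1.4 kcal/mol before and -1.0 kcal/mol after the change, 0.4 kcal/mol apart.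

For this class the count runs over 86 pairs, which draw on 41 reactions: by size, reaction energies shift by 16.4 kcal/mol in the median and differences change by 0.3 kcal/mol; eight in ten differences change by no more than 0.7 kcal/mol; for the 49 pairs that can be ranked in electronic energy, the ranking in free energy is the same in 44, reversed in none and too close to call in 5; this pair is part of that count.

For one more pair from the class, the difference in electronic energy serves as the estimate in free energy, to within 0.7 kcal/mol eight times out of ten; the ranking is kept in 44 of 49 ranked pairs; for a single reaction energy the median shift is 16.4 kcal/mol, two times the difference's 0.3 kcal/mol or more; agreement between the two settings is counted; the accuracy of the harmonic treatment is a separate matter.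

For this pair the rule is off by 0.4 kcal/mol, a miss within the 0.7 kcal/mol that covers eight pairs in ten; in electronic energy the lower reaction energy belongs to the bromo member; in free energy the call is too close.

How often such an estimate holds was counted on some computed cases of the class; for further cases it may hold less often.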